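In `C[C:7]1=[CH:8][C@H:1](Br)[O:4]1>>C[C:7](/[CH:8]=[CH:1]/Br)=[O:4]`, the molecule on the left is a four-membered ring. C1 carries the bromine and one hydrogen, and it is drawn as a stereocentre. C7 carries the methyl group and is joined by a double bond to C8, which carries one hydrogen. O4 links C7 and C1, closing the ring. On the right no ring remains: the methyl group and O4 stand on C7, and the bromine stands on C1, at the end of the open chain.

As drawn, from left to right, this step is a four-electron ring opening of a 2H-oxete.

Reading the two sides against each other, O4-C1 breaks. O4-C7 rises to a double bond and C8-C1 rises to a double bond, while C7-C8 drops to a single bond. The saddle point of this step and the minima on both sides were optimised at B3LYP-D3(BJ)/def2-SVP in the gas phase. The other levels discussed are single points on those geometries. How high is the barrier to this opening? How far does that number differ from level to level, and how far does the energy between the two sides differ? The discussion covers this one saddle point and these three levels, nothing more.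

What follows is electronic energy at B3LYP-D3(BJ)/def2-SVP in the gas phase wherever nothing else is named, with each barrier counted from the reactant at its lowest located minimum. Taking the single points in turn, set against B3LYP-D3(BJ)/def2-SVP, B3LYP/6-31G(d)//B3LYP-D3(BJ)/def2-SVP moves the barrier, counted from the reactant at its lowest located minimum, by 0.1 kcal/mol, which counts as about the same, both in electronic energy in the gas phase. For the remaining single point, set against B3LYP-D3(BJ)/def2-SVP, M06-2X/6-31G(d)//B3LYP-D3(BJ)/def2-SVP raises the barrier, counted from the reactant at its lowest located minimum, by 7.2 kcal/mol, both in electronic energy in the gas phase.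

For the barriers themselves, keeping the structures of the saddle point and of the minima on both sides as B3LYP-D3(BJ)/def2-SVP gave them, the barrier in electronic energy above the reactant at its lowest located minimum in the gas phase is 20.4 kcal/mol at B3LYP-D3(BJ)/def2-SVP, 20.6 kcal/mol at B3LYP/6-31G(d) and 27.6 kcal/mol at M06-2X/6-31G(d).

Now the two ends of the step. From `CC1=C[C@H](Br)O1` to `CC(=O)/C=C/Br`, the calculation gives a -27.3 kcal/mol reaction energy in electronic energy between the separate, relaxed molecules of the two sides at B3LYP-D3(BJ)/def2-SVP in the gas phase. Between the same two sides stands a -25.9 kcal/mol reaction energy in electronic energy between the separate, relaxed molecules of the two sides at B3LYP/6-31G(d)//B3LYP-D3(BJ)/def2-SVP in the gas phase. The third figure for this pair is a -22.7 kcal/mol reaction energy in electronic energy between the separate, relaxed molecules of the two sides at M06-2X/6-31G(d)//B3LYP-D3(BJ)/def2-SVP in the gas phase.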